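Start with the nitrone `CC(=O)/[CH:7]=[N+:9](/C)[O-:4]`. C7 carries a hydrogen and an acetyl group and is double-bonded to N9, which carries the positive charge, a methyl group and the negatively charged oxygen O4. The partner is the alkyne `COC(=O)OC[C:8]#[CH:6]`. C6 is its bare end, with one hydrogen, while C8 carries a methylene group whose oxygen leads on to a methyl carbonate. The reaction as drawn is `CC(=O)/[CH:7]=[N+:9](/C)[O-:4].COC(=O)OC[C:8]#[CH:6]>>COC(=O)OC[C:8]1=[CH:6][O:4][N:9](C)[C@@H:7]1C(C)=O`.

Two bonds form, C7-C8 and O4-C6. C7-N9 drops to a single bond, and C6-C8 drops from a triple to a double bond. The atoms C7, C8, C6, O4 and N9 make up the five-membered ring of the product. The acetyl group stays on C7, the carbonate side chain stays on C8, and N9 keeps its methyl group. As drawn, from left to right, this step is a 1,3-dipolar cycloaddition of a nitrone to an alkyne.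

How high is the climb to the saddle point? From where is it counted? What becomes of that number when the level of theory changes, and what does solvent do to it?

The setting, unless another is named: electronic energy, ωB97M-V/def2-TZVP//B3LYP-D3(BJ)/def2-SVP, the gas phase, with a barrier measured from the separated molecules. The calculation gives a barrier of 9.4 kcal/mol above the separated molecules, in electronic energy at ωB97M-V/def2-TZVP//B3LYP-D3(BJ)/def2-SVP in the gas phase. The second starting point is the complex that the two partners form, and from there the climb comes out as a barrier of 19.3 kcal/mol above the complex of the two partners, in electronic energy at ωB97M-V/def2-TZVP//B3LYP-D3(BJ)/def2-SVP in the gas phase. The distance between these two zeros can also be read at the level that produced the geometries. In the calculation, counted from the complex of the two partners the barrier in electronic energy at B3LYP-D3(BJ)/def2-SVP in the gas phase is 12.9 kcal/mol higher than counted from the separated molecules. Keep basis-set superposition in mind: with a double-zeta basis, partners that sit close use each other's basis functions, so the complex and the saddle point both come out a few kcal/mol too low relative to the separated molecules.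

Now the level of theory, with the structures held as they are. One set of structures, the saddle point and the minima on both sides as optimised at B3LYP-D3(BJ)/def2-SVP, gives a barrier in electronic energy above the separated molecules in the gas phase of 4.6 kcal/mol at B3LYP-D3(BJ)/def2-SVP, 10.8 kcal/mol at M06-2X/def2-TZVP, 8.6 kcal/mol at PBE0-D3(BJ)/def2-TZVP, 12.8 kcal/mol at ωB97X-D/def2-TZVP and 9.4 kcal/mol at ωB97M-V/def2-TZVP. Each of the other levels can then be set beside the level that made the geometries. In turn, set against B3LYP-D3(BJ)/def2-SVP, M06-2X/def2-TZVP//B3LYP-D3(BJ)/def2-SVP raises the barrier, counted from the separated molecules, by 6.2 kcal/mol; both barriers are in electronic energy in the gas phase. Next, set against B3LYP-D3(BJ)/def2-SVP, PBE0-D3(BJ)/def2-TZVP//B3LYP-D3(BJ)/def2-SVP raises the barrier, counted from the separated molecules, by 4.0 kcal/mol; both barriers are in electronic energy in the gas phase. Finally, set against B3LYP-D3(BJ)/def2-SVP, ωB97X-D/def2-TZVP//B3LYP-D3(BJ)/def2-SVP raises the barrier, counted from the separated molecules, by 8.2 kcal/mol; both barriers are in electronic energy in the gas phase.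

Solvent comes last, with two continuum models for each of two solvents. Going from the gas phase to a conductor-like polarizable continuum model of toluene at B3LYP-D3(BJ)/def2-SVP, in electronic energy, raises the barrier, counted from the separated molecules, by 3.3 kcal/mol, and going from the gas phase to the SMD (solvation model based on density) continuum model of toluene at B3LYP-D3(BJ)/def2-SVP, in electronic energy, raises the barrier, counted from the separated molecules, by 3.7 kcal/mol. For the second solvent, going from the gas phase to a conductor-like polarizable continuum model of acetonitrile at B3LYP-D3(BJ)/def2-SVP, in electronic energy, raises the barrier, counted from the separated molecules, by 6.0 kcal/mol, and going from the gas phase to the SMD (solvation model based on density) continuum model of acetonitrile at B3LYP-D3(BJ)/def2-SVP, in electronic energy, raises the barrier, counted from the separated molecules, by 6.1 kcal/mol.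

Where does the step lead? The geometry level has a reaction energy of -38.6 kcal/mol between the minima at the two ends of the path, in electronic energy at B3LYP-D3(BJ)/def2-SVP in the gas phase. The home level has a reaction energy of -42.8 kcal/mol between the minima at the two ends of the path, in electronic energy at ωB97M-V/def2-TZVP//B3LYP-D3(BJ)/def2-SVP in the gas phase.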